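Here is the problem on our board. We take the step `C=[C:9]([NH2:7])[N:5](C)[N:8]=O>>C=[C:9]=[N:5]C.O=[N:8][NH2:7]`, in which one molecule falls apart into two. How high is the barrier, and what kind of transition state does the step have? Energies are given in electronic energy at B3LYP-D3/TZVP in the gas phase, unless something else is named, and a barrier is counted from the reactant as the data set optimised it on its own. The energies are the RGD1 data set's own, at B3LYP-D3/TZVP; the set assigned the saddle point to this reaction with a trained classifier and reports no path followed from it at a DFT level; bond orders and charges are ours, at B3LYP-D3(BJ)/def2-SVP on the data set's geometries.

We begin with what is drawn. In the reactant `C=[C:9]([NH2:7])[N:5](C)[N:8]=O`, C9 carries a methylidene group, the amino nitrogen N7 and the ring-free nitrogen N5; N5 in turn holds a methyl group and the nitroso nitrogen N8. In the products, `C=[C:9]=[N:5]C` keeps C9 and N5, and `O=[N:8][NH2:7]` keeps N7 and N8. Reading one side against the other, we see that C9-N7 breaks and that N5-N8 breaks. We also see that N7-N8 forms, and that N5-C9 rises to a double bond. No hydrogen changes its place: the amino group leaves whole.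

What shape does the saddle point take? The four atoms N7, C9, N5 and N8 are all that react, and they close a ring of four atoms. How close do they stand to each other there? The calculation gives N7-N8 at 1.78 Å and C9-N7 at 1.90 Å and N5-N8 at 2.24 Å at the transition state.

Now we ask how much bonding remains in each contact. Charges are IAO charges and bond orders are Wiberg bond orders in the IAO basis, at B3LYP-D3(BJ)/def2-SVP on the data set's geometries. For the two bonds that break, the bond order of N5-N8 at the transition state, 0.25, is smaller than that of C9-N7, 0.44. For the other two bonds of the ring, the calculation gives an N7-N8 bond order of 0.70 at the transition state and an N5-C9 bond order of 1.59.

How do these values stand as shares of each bond's whole change? On the new bond and the nitroso bond: N7-N8 has made 52% of its change in bond order, and N5-N8 has made 80% of its change in bond order. Between these two, at the transition state, N7-N8 is less advanced than N5-N8. For the amino bond to carbon, C9-N7 has made 62% of its change in bond order at the transition state. Where does that place the saddle point between the two sides? We find that the three forming and breaking bonds have made 65% of their change in bond order on average, and this is a late transition state.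

What remains is the energy. How high is the climb for a four-membered exchange of this kind? The calculation gives a 69.0 kcal/mol barrier in electronic energy at B3LYP-D3/TZVP in the gas phase (above the reactant as the data set optimised it on its own). Where do the two products stand in energy? For them it gives a reaction energy of 27.0 kcal/mol in electronic energy at B3LYP-D3/TZVP in the gas phase (between the molecules of the two sides, each as the data set optimised it on its own). And what does the way back cost? For that direction we have a reverse barrier of 42.0 kcal/mol in electronic energy at B3LYP-D3/TZVP in the gas phase (above the separate products, each as the data set optimised it on its own).

In short: a barrier of 69.0 kcal/mol in electronic energy at B3LYP-D3/TZVP in the gas phase (above the reactant as the data set optimised it on its own); a late transition state.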